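The forecaster could see the two reactants, `C=C(C)N=C=N` and `C=O`, the single product `[H]/N=C(\C=O)N=C(C)C`, and the list of bonds that change between them. It could see no geometry of the saddle point, no bond order, no charge and no energy. With labels on the reacting atoms the step reads `C[C:4]([N:6]=[C:8]=N)=[CH2:3].O=[CH2:5]>>[H]/N=[C:8](/[N:6]=[C:4](C)[CH3:3])[CH:5]=O`. Two bonds form, C3-H5 and C8-C5, and one bond breaks, C5-H5. In the reactant C3 is the terminal methylene carbon, C4 bears the methyl group and N6, and N6 is doubly bonded to C8, which carries a second nitrogen. In the other reactant C5 is the carbonyl carbon and H5 one of its hydrogens. In the product C4 and N6 share a double bond, the bond between N6 and C8 has dropped to a single bond, C3 has become a methyl carbon bearing the former H5, and C8 carries the formyl group. The six reacting atoms C3, C4, N6, C8, C5 and H5 form a ring at the transition state.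

The forecaster reasoned that the costly part would be the loss of the formyl hydrogen. It thought that this bond to hydrogen would be strong and not polarised toward easy release. To the forecaster C3 was a poor taker of the hydrogen because it bears no heteroatom. The methyl group on C4 was expected to give only a small electronic push. The forecaster judged the carbon C8 a reasonable electrophile, so that the new carbon-carbon bond should not be the bottleneck. The forecaster concluded that the barrier should exceed that of an ene reaction with a labile allylic hydrogen. The forecaster assumed that the bonds made and unmade would be of comparable strength and that the product would lie only moderately below the reactants. It reasoned that the transition state should therefore be central. The hydrogen was expected to stand between its two carbons, somewhat closer to C5 than to C3.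

The RGD1 data set gives the saddle point and the energies: electronic energies at B3LYP-D3/TZVP in the gas phase, each side as the set optimised it, each molecule on its own. Ours, on the set's geometries, are the bond orders (Wiberg, IAO basis) and the IAO charges, at B3LYP-D3(BJ)/def2-SVP. The set assigned the saddle point to this reaction with a trained classifier, and it reports no path followed from it at a DFT level.

The geometry of the ring comes before the energies, and the hydrogen is the atom to ask about. On the side of the methylene carbon the optimised saddle point has a C3-H5 distance of 1.46 Å at the transition state. For this contact, the forecast of 1.48 Å for C3-H5 is 0.02 Å longer than the calculated value and counts as a hit. On the side of the formyl carbon the same structure shows a C5-H5 distance of 1.32 Å. The forecast of 1.32 Å for C5-H5 is exactly the calculated value and counts as a hit. The third edge of the ring that changes as drawn is the carbon-carbon contact, with a C8-C5 distance of 2.06 Å.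

The bond orders describe the same picture in another measure. For the two bonds to hydrogen the analysis yields C3-H5 with a bond order of 0.37 and C5-H5 with a bond order of 0.51. Set against the carbon-carbon contact, the bond order of C3-H5 at the transition state, 0.37, and that of C8-C5, 0.35, are about the same. The three bonds of the chain from C3 to C8 appear as C3-C4 with a bond order of 1.36 at the transition state, C4-N6 with a bond order of 1.41 and C8-N6 with a bond order of 1.46.

How far has each forming or breaking bond come at the saddle point? For the two forming bonds, C3-H5 has made 39% of its change in bond order, and C8-C5 has made 36% of its change in bond order. For the breaking bond, C5-H5 has made 45% of its change in bond order. On average the three forming and breaking bonds stand at 40% of their change in bond order. As to the position of the saddle point between the two sides, the blind forecast that the transition state would be central holds: the transition state is central.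

The energies remain. The calculation gives a reaction energy of -22.4 kcal/mol. The way back from the product meets a reverse barrier above the product that comes to 58.1 kcal/mol. In the forward direction the data set has a barrier above the separate reactants that comes to 35.7 kcal/mol. On this height, the blind forecast of 33.0 kcal/mol for the barrier lies 2.7 kcal/mol under the calculated value.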